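For the step `O=[C:2]1[CH:1]=[C:8](C(F)(F)F)[C@@H:4]1C1CC1>>O=[C:2]=[CH:1]/[C:8](C(F)(F)F)=[CH:4]\C1CC1`, which bonds change between the labelled atoms, and how high is its barrier?

The reactant carries a trifluoromethyl group on C8 and a cyclopropyl group on C4, and these two carbons are neighbours in the ring. C4 also bears one hydrogen and is the one stereocentre of the reactant as drawn. C1 bears one hydrogen, and C2 bears the carbonyl oxygen. The step drawn here, read from left to right, is an electrocyclic ring opening of a cyclobutenone to a vinylketene.

The ring of the reactant has four members: C2, C1, C8 and C4 in that order, and a single bond joins C4 back to C2. C1 and C8 share the ring's double bond, and the carbonyl carbon C2 is joined to C1 and C4. The trifluoromethyl group therefore stands on an alkene carbon, and the cyclopropyl group stands on the saturated ring carbon beside the carbonyl carbon.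

C2-C4 breaks, and this opens the four-membered ring. The four carbons remain linked as a chain, and no new sigma bond appears between them. C2-C1 rises to a double bond. C8-C4 rises to a double bond. C1-C8 drops to a single bond. The three-membered ring of the cyclopropyl group and the trifluoromethyl group keep their bonds as drawn.

The product `O=[C:2]=[CH:1]/[C:8](=[CH:4]\C1CC1)C(F)(F)F` is open-chain. New in it are the ketene unit, in which C2 bears the oxygen and a double bond to C1, and the alkene C8-C4, in which C4 bears one hydrogen and the cyclopropyl group. As drawn, C1 and the cyclopropyl group are cis across that alkene.

Electronic energies in the gas phase, barriers from the reactant at its lowest located minimum; both levels on geometries from B3LYP-D3(BJ)/def2-SVP. 28.7 kcal/mol at B3LYP-D3(BJ)/def2-SVP, 31.8 kcal/mol at ωB97M-V/def2-TZVP: this step's barrier moves by +3.1 kcal/mol between the two. Eight of ten of the 578 steps of its class computed alike show a move between +2.4 kcal/mol and +4.4 kcal/mol, with a median of +3.4 kcal/mol: this step lies inside that span. Add the class's median to a barrier at B3LYP-D3(BJ)/def2-SVP: in eight of ten or more of these steps the sum lay within 1.0 kcal/mol of the barrier at ωB97M-V/def2-TZVP; on a next step of the class allow for as much. On this step itself 28.7 kcal/mol with the median added gives 32.1 kcal/mol, 0.3 kcal/mol from the 31.8 kcal/mol at ωB97M-V/def2-TZVP: within that allowance.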